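`COC(=O)C[N+:3](=[CH2:8])[O-:1].C/[CH:7]=[CH:2]/C=O>>COC(=O)C[N:3]1[CH2:8][C@H:2](C=O)[C@@H:7](C)[O:1]1`

`C1CC1[N+:3](=[CH2:8])[O-:1].C/[CH:7]=[CH:2]/C=O>>C[C@H:7]1[O:1][N:3](C2CC2)[CH2:8][C@@H:2]1C=O`

The two reactions drawn here belong to one class: read from left to right, each is a 1,3-dipolar cycloaddition of a nitrone to an alkene.

The two structures differ in one place, the group on N3: the (methoxycarbonyl)methyl member carries a methylene that bears a methyl ester, the cyclopropyl member a three-membered carbon ring. In both members that group is attached directly to N3, the middle atom of the nitrone, which also holds O1, with a formal negative charge, and C8, a methylene end doubly bonded to the positively charged N3. N3 is an end of neither new bond; its neighbours C8 and O1 are. The partner in both members is the same aldehyde, drawn as the trans alkene: C2 bears the formyl group and C7 the methyl group. Two bonds form in each reaction. C8-C2 forms, joining the nitrone's carbon to the alkene carbon with the formyl group, and O1-C7 forms, joining the nitrone's oxygen to the alkene carbon with the methyl group. As drawn, no pair of atoms is separated: C8-N3 drops to a single bond and C2-C7 drops to a single bond. Each product is a neutral five-membered ring running O1, N3, C8, C2, C7, with the formyl group on C2, the methyl group on C7 and the varied group on N3.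

No lower barrier is named where the two lie within 1.0 kcal/mol; the barriers are told in electronic energy, in the gas phase; either member's barrier starts from the separated molecules; one set of geometries, from B3LYP-D3(BJ)/def2-SVP, serves both levels. The members are compared by their exo transition states, and the endo ones are left out.

The (methoxycarbonyl)methyl member comes to a barrier of 3.6 kcal/mol at B3LYP-D3(BJ)/def2-SVP, the cyclopropyl member to one of 8.8 kcal/mol, a gap of 5.2 kcal/mol with the (methoxycarbonyl)methyl member as the lower.

At ωB97M-V/def2-TZVP the barrier is 10.4 kcal/mol for the (methoxycarbonyl)methyl member and 12.6 kcal/mol for the cyclopropyl member: the (methoxycarbonyl)methyl member has the lower one, by 2.2 kcal/mol.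

With the change of level the (methoxycarbonyl)methyl member's barrier moves by +6.8 kcal/mol and the cyclopropyl member's by +3.8 kcal/mol: the gap (the cyclopropyl member's barrier less the (methoxycarbonyl)methyl member's) goes from +5.2 kcal/mol to +2.2 kcal/mol and so moves by 3.0 kcal/mol.

With 153 pairs of 197 reactions of this class counted, by size, the median move is 5.3 kcal/mol for a barrier and 0.6 kcal/mol for a gap, and eight gaps of ten move by 1.2 kcal/mol or less; among the 94 pairs with a called gap at B3LYP-D3(BJ)/def2-SVP the order is the same at ωB97M-V/def2-TZVP for 70, the other way round for none and too close to call for 24; this pair is among those counted.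

With a further pair of the class in view, the gap at B3LYP-D3(BJ)/def2-SVP stands for the gap at ωB97M-V/def2-TZVP, give or take 1.2 kcal/mol in eight cases of ten; a barrier by itself moves by 5.3 kcal/mol in the median, at least twice as far as a gap (0.6 kcal/mol); these numbers are on the change of level alone, not on how true either level is.

Worked on this pair: a move of 3.0 kcal/mol, beyond the 1.2 kcal/mol that eight of ten keep; the pair's order holds: the (methoxycarbonyl)methyl member has the lower barrier at B3LYP-D3(BJ)/def2-SVP and at ωB97M-V/def2-TZVP.

How often such an estimate holds was counted on some computed cases of the class; for further cases it may hold less often.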